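We start at the reactant end of the path, with the two molecules as drawn: `Fc1ccccc1C[C:5]#[CH:8].C1CO[BH:1]O1>>Fc1ccccc1C/[CH:5]=[CH:8]/[B:1]1OCCO1`. On the left of the board stands `Fc1ccccc1C[C:5]#[CH:8]`. Its C5 and C8 share a triple bond. C8 is the end of the chain and carries one hydrogen, and C5 carries a methylene group, which leads to a benzene ring with a fluorine on the carbon next to the point of attachment. Beside it stands `C1CO[BH:1]O1`, where B1 holds H1 and two oxygens, and those two oxygens are tied together in a ring through two methylene carbons.

As drawn, from left to right, this step is a hydroboration of an alkyne by a free monomeric borane, boron and hydrogen adding to one side over four centres.

Now we read the right-hand side of the arrow against the left. B1 is bonded to C8 there, the former H1 is bonded to C5, and C5 and C8 share a double bond. Two bonds form, C8-B1 and C5-H1, and one breaks, B1-H1. The benzene ring with its fluorine stays untouched, the methylene group stays on C5, the hydrogen on C8 stays there, and B1 keeps both oxygens. All the action on the board is confined to C5, C8, B1 and H1.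

Two conventions go up on the board. Here the level is B3LYP-D3(BJ)/def2-SVP in the gas phase, energies are told in electronic energy and a barrier is measured from the complex of the two partners, save where something else is named. Bond orders are Wiberg bond orders in the IAO basis.

What is open? We want to know how high the barrier is, how far the bond changes have come at the transition state, and where on the path that transition state lies. The transition state lies at 42% of the stretch of the path in which the bonds change. At this point the atoms to watch are C8, B1, C5 and H1. Once 42% of the stretch of the path in which the bonds change lies behind, the electronic energy at B3LYP-D3(BJ)/def2-SVP in the gas phase has come to 37.4 kcal/mol above the complex of the two partners; C8-B1 measures 1.74 Å (bond order 0.56), C5-H1 measures 1.71 Å (0.16), B1-H1 measures 1.27 Å (0.67).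

How high is the barrier? The calculation gives a 37.4 kcal/mol barrier at B3LYP-D3(BJ)/def2-SVP in the gas phase, in electronic energy, above the complex of the two partners, and alongside it a 37.6 kcal/mol barrier at ωB97M-V/def2-TZVP//B3LYP-D3(BJ)/def2-SVP in the gas phase, in electronic energy, above the complex of the two partners.

And how far have the bond changes come at this saddle point? Judged by how far the bond changes have come at the transition state, 34% on average (under 40% early, over 60% late), the transition state is early; the per cent of the stretch says where it lies on the way, which is another measure. The path runs in one stage.

We stay with the same four atoms and move on along the path. The bond to watch now is B1-H1, with C5-H1 beside it. Once 76% of the stretch of the path in which the bonds change lies behind, the electronic energy at B3LYP-D3(BJ)/def2-SVP in the gas phase has come to 5.4 kcal/mol above the complex of the two partners; C8-B1 measures 1.53 Å (bond order 0.91), C5-H1 measures 1.13 Å (0.79), B1-H1 measures 1.69 Å (0.12). The point at 76% of that stretch is not the path's end: its energy stands 51.0 kcal/mol above the minimum at the product end of the path. The step has a reaction energy of -45.6 kcal/mol at B3LYP-D3(BJ)/def2-SVP in the gas phase, in electronic energy, between the minima at the two ends of the path.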